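Start with the drawing. The reactant, `C[Si](C)(C)C[C@@H:8]1[CH:7]=[CH:9][CH2:2]1`, is a four-membered ring with one double bond. C8 is the ring carbon that carries the trimethylsilylmethyl group and one hydrogen. C2, its neighbour on one side, is a plain methylene, and C7, its neighbour on the other side, is one of the two alkene carbons, with C9 as the second. The silicon sits one carbon away from the ring.

Now the bond list. C8-C2 breaks. C8-C7 rises to a double bond, C9-C2 rises to a double bond, and C7-C9 drops to a single bond. In the product, C8 keeps the trimethylsilylmethyl group and its hydrogen, and C2 becomes the terminal methylene of the diene. Both paths share this whole list, so the fork cannot be told from the bonds. It lies in the geometry at the new C8-C7 double bond. The Z-alkene path runs `C[Si](C)(C)C[C@@H:8]1[CH:7]=[CH:9][CH2:2]1>>C[Si](C)(C)C/[CH:8]=[CH:7]\[CH:9]=[CH2:2]`, and the E-alkene path runs `C[Si](C)(C)C[C@H:8]1[CH:7]=[CH:9][CH2:2]1>>C[Si](C)(C)C/[CH:8]=[CH:7]/[CH:9]=[CH2:2]`. The reactants in these drawings are mirror images, but either enantiomer can take either path.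

Worth keeping for later is how this looks from the structures alone. The forecaster reasoned that the two paths would differ only in the sense of rotation at C8. The forecaster pictured the trimethylsilylmethyl group swinging outward on the E-alkene path and inward toward C2 on the Z-alkene path. The forecaster expected that an inward group would pass close to the hydrogens on C2 and would sit cis to the vinyl arm in the product. That should put a price on the Z-alkene transition state. The forecaster argued that the carbon-silicon bond would be a good donor. The forecaster reasoned that a donor on the breaking carbon should prefer outward rotation because an inward donor would push electron density into the filled orbital developing at the ring-opening end. Outward rotation was thought to let the donor overlap favourably with the emptying region of the breaking bond. The forecaster judged that both effects would point the same way. The forecaster expected that the E-alkene path would have the lower barrier, and it guessed how wide the gap would be.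

The level is ωB97M-V/def2-TZVP//B3LYP-D3(BJ)/def2-SVP in the gas phase and the energies are given in electronic energy, unless something else is named; a barrier is counted from the reactant at its lowest located minimum. For the ordering of the two paths, the blind forecast that the E-alkene path would have the lower barrier holds: the barrier in electronic energy above the reactant at its lowest located minimum at ωB97M-V/def2-TZVP//B3LYP-D3(BJ)/def2-SVP in the gas phase on the E-alkene path, 32.9 kcal/mol, is lower than that on the Z-alkene path, 41.5 kcal/mol. The blind forecast of 4.5 kcal/mol for the gap by which the E-alkene path would lie below the other, both barriers taken in electronic energy above the reactant at its lowest located minimum at ωB97M-V/def2-TZVP//B3LYP-D3(BJ)/def2-SVP in the gas phase, came out 4.1 kcal/mol too small.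

Set side by side, the E-alkene path is favoured over the Z-alkene path, of the paths computed. Counting between the two saddle points, the barrier in electronic energy above the reactant at its lowest located minimum at ωB97M-V/def2-TZVP//B3LYP-D3(BJ)/def2-SVP in the gas phase of the Z-alkene path lies 8.6 kcal/mol above that of the E-alkene path. A second pair of barriers comes with the geometry step: the barrier in electronic energy above the reactant at its lowest located minimum at B3LYP-D3(BJ)/def2-SVP in the gas phase on the E-alkene path, 30.3 kcal/mol, is lower than that on the Z-alkene path, 38.5 kcal/mol.

Now the two ends of the reaction. The drawn dienes differ only at the C8-C7 double bond. For the overall step, the reaction energy in electronic energy between the separate, relaxed molecules of the two sides at ωB97M-V/def2-TZVP//B3LYP-D3(BJ)/def2-SVP in the gas phase on the E-alkene path, -12.1 kcal/mol, and that on the Z-alkene path, -11.6 kcal/mol, are about the same.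

On to the saddle points themselves. By bond order is meant the Wiberg bond order in the IAO basis, by charge the IAO charge, at B3LYP-D3(BJ)/def2-SVP. As for position along the path, the transition state is central in both paths. The two ends of the breaking bond come next: the two paths are about the same in the charge on C8 and the charge on C2, all at the transition state. Then the length of the breaking bond at each saddle point. C8-C2 at the Z-alkene transition state, 2.20 Å, is longer than that bond at the E-alkene transition state, 2.14 Å.

Does the C8-C2 distance at the transition state go along with the barrier?

In this pair the lower barrier in electronic energy above the reactant at its lowest located minimum at ωB97M-V/def2-TZVP//B3LYP-D3(BJ)/def2-SVP in the gas phase goes with the shorter C8-C2 distance at the transition state.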